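Let us begin at the reactant end of the path, with every bond as you see it on the left of this scheme: `C[N+:5](=[CH2:3])[N-:4]C(=O)C(F)(F)F.O=C[CH:9]=[CH2:1]>>C[N:5]1[CH2:3][CH2:1][C@H:9](C=O)[N:4]1C(=O)C(F)(F)F`. The step drawn here, read from left to right, is a 1,3-dipolar cycloaddition of an azomethine imine to an alkene.

Take the first partner on the left. You have a methylene carbon, C3, double-bonded to N5, and N5 carries the positive charge and a methyl group. Its neighbour N4 carries the negative charge and bears an acyl group that ends in a trifluoromethyl group. In the other partner, C1 is the methylene end of the double bond C1-C9, and C9 carries the formyl group.

Now read the right side of the scheme. The product holds a five-membered ring, and both formal charges are gone. Two bonds form, C3-C1 and N4-C9. You will also see that C3-N5 drops to a single bond and that C1-C9 drops to a single bond, while N4 and N5 stay joined. N5 keeps its methyl group, N4 keeps its acyl group, and C9 keeps the formyl group. So in the ring, C3 sits between N5 and C1, and C9 sits between C1 and N4. The calculation follows the endo form of the transition state, with the formyl group s-cis to the double bond C1-C9.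

You need two conventions for the numbers to come. The setting, unless another is named: electronic energy, B3LYP-D3(BJ)/def2-SVP, the gas phase, with a barrier measured from the complex of the two partners. By bond order is meant the Wiberg bond order in the IAO basis, by charge the IAO charge.

Keep your eye on two pairs of atoms, C3 with C1 and N4 with C9. The point at 2% of the stretch of the path in which the bonds change has an electronic energy at B3LYP-D3(BJ)/def2-SVP in the gas phase of 3.8 kcal/mol above the complex of the two partners, with 2.62 Å for C3-C1 (bond order 0.10), 2.76 Å for N4-C9 (0.03).

Where does the transition state lie? The transition state lies at 32% of the stretch of the path in which the bonds change. In the calculation, the climb to this saddle point is a barrier that comes to 8.5 kcal/mol in electronic energy above the complex of the two partners at B3LYP-D3(BJ)/def2-SVP in the gas phase. Beside that figure stands a barrier that comes to 13.0 kcal/mol in electronic energy above the complex of the two partners at ωB97M-V/def2-TZVP//B3LYP-D3(BJ)/def2-SVP in the gas phase.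

Which of the two new bonds has come further there? At the transition state, C3-C1 is further along than N4-C9. And how far has the whole set of bond changes come at that saddle point? Judged by how far the bond changes have come at the transition state, 30% on average (under 40% early, over 60% late), the transition state is early; the per cent of the stretch says where it lies on the way, which is another measure.

Do the two new bonds change together or one after the other? Along the path C3-C1 changes before N4-C9. You can put a place on each of them. C3-C1 reaches half of its change at 34% of the stretch of the path in which the bonds change, and N4-C9 reaches half of its change at 73% of that stretch. The path runs in two stages through a single transition state, with no minimum between them.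

Now look once again at C3-C1 and N4-C9. The point at 98% of the stretch of the path in which the bonds change has an electronic energy at B3LYP-D3(BJ)/def2-SVP in the gas phase of 13.6 kcal/mol below the complex of the two partners, with 1.56 Å for C3-C1 (bond order 0.98), 1.58 Å for N4-C9 (0.85). At 98% of that stretch the path is not yet at its end: the energy there lies 14.6 kcal/mol above the minimum at the product end of the path. The calculation gives a -28.2 kcal/mol reaction energy in electronic energy between the minima at the two ends of the path at B3LYP-D3(BJ)/def2-SVP in the gas phase.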